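`C[B-:6](C)([CH2:5][CH:3]=[CH2:9])[NH+:1]=[CH2:2]`

The boron atom B6 in the reactant carries four groups: two methyl groups, the nitrogen N1, and an allyl group bonded through its methylene end C5. The allyl chain runs from C5 to C3 and on to the terminal carbon C9, with its double bond between C3 and C9. N1 bears one hydrogen and is doubly bonded to C2, a methylene carbon. The nitrogen holds a formal positive charge and the boron a formal negative one.

The step as drawn is `C[B-:6](C)([CH2:5][CH:3]=[CH2:9])[NH+:1]=[CH2:2]>>C[B:6](C)[NH:1][CH2:2][CH2:9][CH:3]=[CH2:5]`.

The step drawn here, read from left to right, is a transfer of the allyl group from boron to the imine carbon within the adduct of an allylborane with an imine, over a ring of six, giving an aminoborane.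

Two bonds form or break in the drawing: C9-C2 forms and C5-B6 breaks. Walking from C2 through N1, B6, C5 and C3 to C9 passes six atoms, and C9-C2 is the link that closes them into a ring. In the allyl chain, C3-C5 rises to a double bond and C9-C3 drops to a single bond. N1-C2 drops to a single bond as well. B6 and N1 are joined on both sides of the arrow.

On the right, C2 is a methylene carbon between N1 and C9, and C9 is a methylene carbon joined to C3. The carbon that held the boron, C5, is now the terminal carbon of the double bond. B6 keeps its two methyl groups, N1 keeps its hydrogen, and neither atom carries a formal charge.

The step can now be followed along its computed path, from the reactant end toward the product end. The level is B3LYP-D3(BJ)/def2-SVP in the gas phase and the energies are given in electronic energy, unless something else is named; a barrier is counted from the minimum at the reactant end of the path. This step's numbers are for its boat transition state. The charges are IAO charges and the bond orders are of Wiberg's kind, in the IAO basis. In the calculation, the path runs in one stage.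

How far apart are C9 and C2 at the opening of the stretch in which the bonds change, and how does C5-B6 stand there? 1% into the stretch of the path in which the bonds change, the electronic energy at B3LYP-D3(BJ)/def2-SVP in the gas phase stands at 2.0 kcal/mol above the minimum at the reactant end of the path; C9-C2 is 3.06 Å long (bond order 0.05), C5-B6 is 1.72 Å long (0.79).

Where does the transition state lie? The transition state lies at 46% of the stretch of the path in which the bonds change.

How high does it stand? The climb to it comes out as a barrier of 6.3 kcal/mol in electronic energy above the minimum at the reactant end of the path at B3LYP-D3(BJ)/def2-SVP in the gas phase. Beside it stands a barrier of 10.8 kcal/mol in electronic energy above the minimum at the reactant end of the path at ωB97M-V/def2-TZVP//B3LYP-D3(BJ)/def2-SVP in the gas phase.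

How far have the forming and breaking bonds come at that saddle point? The two forming and breaking bonds have made 35% of their change in bond order at the transition state, on average: by that measure (under 40% early, over 60% late) it is early; where it lies on the way, in per cent of the stretch, is another measure.

The atoms to look at there are again C9 and C2, then C5 and B6. 46% into the stretch of the path in which the bonds change, the electronic energy at B3LYP-D3(BJ)/def2-SVP in the gas phase stands at 6.3 kcal/mol above the minimum at the reactant end of the path; C9-C2 is 2.33 Å long (bond order 0.31), C5-B6 is 1.98 Å long (0.52). At 46% of that stretch the path is not yet at its end: the energy there lies 41.2 kcal/mol above the minimum at the product end of the path. The step has a reaction energy in electronic energy between the minima at the two ends of the path at B3LYP-D3(BJ)/def2-SVP in the gas phase that comes to -34.9 kcal/mol.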